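The bonds to make and break are read straight off `Clc1cccc(/[CH:2]=[CH:9]/[CH2:4][SiH3:8])c1>>Clc1cccc([C@H:2]([SiH3:8])[CH:9]=[CH2:4])c1`: Si8-C2 forms and Si8-C4 breaks. The silyl group starts on the methylene end, C4, and finishes on C2, the carbon bonded to the ring that bears the chlorine. C9 stands between those two carbons in the chain, on both sides of the arrow. In the drawing, C4-C9 rises to a double bond and C9-C2 drops to a single bond. The step drawn here, read from left to right, is a 1,3-silyl shift of an allylsilane.

One molecule goes in and one comes out, with the same atoms. How high is the barrier for this step? How far does that figure move when the kind of energy changes, and when the count starts from another point? Anyone who quotes a barrier for this step has to say which one.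

For what comes next, barriers are counted from the reactant at its lowest located minimum; unless something else is named they are given in electronic energy, in the gas phase, at ωB97M-V/def2-TZVP//B3LYP-D3(BJ)/def2-SVP. On that footing the calculation gives a barrier of 47.0 kcal/mol in electronic energy above the reactant at its lowest located minimum at ωB97M-V/def2-TZVP//B3LYP-D3(BJ)/def2-SVP in the gas phase.

Now for the vibrations. With zero-point energy included, the saddle point stands at a barrier of 46.0 kcal/mol in electronic energy with zero-point energy above the reactant at its lowest located minimum at ωB97M-V/def2-TZVP//B3LYP-D3(BJ)/def2-SVP in the gas phase. Enthalpy comes next, and there the calculation arrives at a barrier of 45.5 kcal/mol in enthalpy above the reactant at its lowest located minimum at ωB97M-V/def2-TZVP//B3LYP-D3(BJ)/def2-SVP in the gas phase. Going from electronic energy to enthalpy at B3LYP-D3(BJ)/def2-SVP in the gas phase lowers the barrier, counted from the reactant at its lowest located minimum, by 1.5 kcal/mol. Free energy comes after that, and the harmonic treatment gives a barrier of 47.5 kcal/mol in free energy (harmonic, 1 atm) above the reactant at its lowest located minimum at ωB97M-V/def2-TZVP//B3LYP-D3(BJ)/def2-SVP in the gas phase.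

The treatment of low modes after Grimme gives each vibration an entropy between that of a harmonic oscillator and that of a free rotor, closer to the rotor the softer the vibration, while zero-point energy and enthalpy stay harmonic. With those low modes the saddle point stands at a barrier of 47.0 kcal/mol in free energy (low modes after Grimme, 1 atm) above the reactant at its lowest located minimum at ωB97M-V/def2-TZVP//B3LYP-D3(BJ)/def2-SVP in the gas phase.

Last in this line comes the standard state. With the other standard state the harmonic treatment gives a barrier of 47.5 kcal/mol in free energy (harmonic, 1 M) above the reactant at its lowest located minimum at ωB97M-V/def2-TZVP//B3LYP-D3(BJ)/def2-SVP in the gas phase. The treatment of low modes there gives a barrier of 47.0 kcal/mol in free energy (low modes after Grimme, 1 M) above the reactant at its lowest located minimum at ωB97M-V/def2-TZVP//B3LYP-D3(BJ)/def2-SVP in the gas phase.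

Then there is the starting point of the count. One molecule goes in, and every climb so far has started from the resting point named above. The minimum at the reactant end of the path is a starting point of its own, and from it the calculation gives a barrier of 47.1 kcal/mol in electronic energy above the minimum at the reactant end of the path at ωB97M-V/def2-TZVP//B3LYP-D3(BJ)/def2-SVP in the gas phase.

Where does the step lead? The step has a reaction energy in electronic energy between the minima at the two ends of the path at B3LYP-D3(BJ)/def2-SVP in the gas phase that comes to 6.4 kcal/mol. It also has a reaction energy in electronic energy between the minima at the two ends of the path at ωB97M-V/def2-TZVP//B3LYP-D3(BJ)/def2-SVP in the gas phase that comes to 4.5 kcal/mol.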